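`Clc1ccc(/[CH:2]=[S+:4]/[O-:3])cc1.FC(F)(F)[C:8]#[CH:7]>>FC(F)(F)[C:8]1=[CH:7][C@H:2](c2ccc(Cl)cc2)[S:4][O:3]1`

`Clc1ccc(/[CH:2]=[S+:4]/[O-:3])cc1.c1coc([C:8]#[CH:7])n1>>Clc1ccc([C@H:2]2[S:4][O:3][C:8](c3ncco3)=[CH:7]2)cc1`

The two reactions drawn here belong to one class: read from left to right, each is a 1,3-dipolar cycloaddition of a sulfine (a thiocarbonyl oxide) to an alkyne.

Swap one group on the alkyne and you pass from the trifluoromethyl member to the oxazol-2-yl member; everything else in the two drawings is identical, except that the products are drawn with opposite hands at C2, an arbitrary choice, since each reaction gives both enantiomers. Both members start from the same sulfine. Its C2 carries one hydrogen and a para-chlorophenyl ring and is double-bonded to S4, and S4 also bears O3. As drawn, S4 has the formal plus charge and O3 the formal minus charge.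

The partner is a terminal alkyne, with the hydrogen on C7 and the varied group on C8. In the trifluoromethyl member, that group is a carbon bearing three fluorines. In the oxazol-2-yl member, it is a five-membered ring of three carbons, one oxygen and one nitrogen, attached to C8 through the ring carbon between its oxygen and its nitrogen.

In both reactions, two bonds form: C2-C7 and O3-C8. The sulfine's carbon end joins the hydrogen-bearing alkyne carbon, and its oxygen end joins the carbon with the varied group. C2-S4 drops to a single bond, and C7-C8, a triple bond in the alkyne, is a double bond in the product. The varied group therefore sits directly on a reacting atom, one that takes on a new bond to O3.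

Each product is a neutral five-membered ring of C2, S4, O3, C8 and C7. The varied group stays on C8, and the para-chlorophenyl ring stays on C2, now a stereocentre.

Each structure is the one optimised at B3LYP-D3(BJ)/def2-SVP, whatever the level of its energy; gaps of 1.0 kcal/mol or less are left uncalled; the two barriers have one kind of zero: the separated molecules; the barriers are told in electronic energy, in the gas phase.

At B3LYP-D3(BJ)/def2-SVP the barrier is 8.3 kcal/mol for the trifluoromethyl member and 8.9 kcal/mol for the oxazol-2-yl member: 0.6 kcal/mol apart, and so too close to call.

At ωB97M-V/def2-TZVP one finds a barrier of 17.0 kcal/mol for the trifluoromethyl member and of 18.4 kcal/mol for the oxazol-2-yl member; the trifluoromethyl member's is the lower by 1.4 kcal/mol.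

From B3LYP-D3(BJ)/def2-SVP to ωB97M-V/def2-TZVP the trifluoromethyl member's barrier moves by +8.7 kcal/mol and the oxazol-2-yl member's by +9.5 kcal/mol: the gap (the oxazol-2-yl member's barrier less the trifluoromethyl member's) goes from +0.6 kcal/mol to +1.4 kcal/mol and so moves by 0.8 kcal/mol.

Across 562 counted pairs of 457 reactions in this class, the same change of level moves a barrier by 10.3 kcal/mol in the median and a pair's gap by 0.5 kcal/mol, sizes without sign; eight of ten gaps move by 1.1 kcal/mol or less; the order that is called at B3LYP-D3(BJ)/def2-SVP, in 276 pairs, stands at ωB97M-V/def2-TZVP in 214, is turned round in none and is too close to call in 62; the count holds this pair too.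

With a further pair of the class in view, what the gap is at B3LYP-D3(BJ)/def2-SVP serves as the estimate at ωB97M-V/def2-TZVP, and 1.1 kcal/mol is what eight of ten keep within; a single barrier is another matter: its median move, 10.3 kcal/mol, is at least twice the gap's, 0.5 kcal/mol; the 1.1 kcal/mol comes from the spread of the gaps' moves and holds nothing of the error of either level.

This pair's own move of the gap, 0.8 kcal/mol, lies within the 1.1 kcal/mol of eight in ten; at B3LYP-D3(BJ)/def2-SVP the two are too close to call; at ωB97M-V/def2-TZVP the trifluoromethyl member has the lower barrier.

How often such an estimate holds was counted on some computed cases of the class; for further cases it may hold less often.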